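In `C[C@H:8]1[CH:7]=[C:2](c2ccccn2)[O:1]1>>C/[CH:8]=[CH:7]/[C:2](c1ccccn1)=[O:1]`, a methyl group and a hydrogen sit on C8, one hydrogen sits on C7, and a pyridine ring sits on C2, joined through the ring carbon next to its nitrogen. The step drawn here, read from left to right, is a four-electron ring opening of a 2H-oxete. The reactant holds these three carbons and O1 in one four-membered ring, which runs from O1 to C2, on to C7, on to C8 and back to O1. Its one ring double bond joins C2 to C7, so C2 and C7 each carry three neighbours. C8 is the saturated ring carbon: it bears O1, C7, the methyl group and a hydrogen, four different substituents, and it is a stereocentre as drawn. O1 thus stands between an alkene carbon, C2, and a saturated carbon, C8. The nitrogen of the pyridine ring lies beside the ring carbon bonded to C2, and the bonds of the pyridine ring stay as drawn on both sides of the arrow. All four bonds of the small ring change. The O1-C8 bond breaks, and the ring opens there. O1-C2 rises to a double bond, C7-C8 rises to a double bond, and C2-C7 drops to a single bond. No hydrogen changes its carbon. The product is an open chain in which C2 bears a carbonyl oxygen, O1, beside the pyridine ring, and C8 has lost its stereocentre. The new C7-C8 double bond is drawn trans, with the methyl group on C8 and C2 on C7 on opposite sides. The geometries come from B3LYP-D3(BJ)/def2-SVP; the barriers, electronic energies in the gas phase, count from the reactant at its lowest located minimum. Between M06-2X/def2-TZVP and ωB97M-V/def2-TZVP this step's barrier moves by -2.9 kcal/mol: from 28.4 kcal/mol to 25.5 kcal/mol. Eight of ten of the 206 steps of its class computed alike show a move between -3.1 kcal/mol and -2.3 kcal/mol, with a median of -2.7 kcal/mol: this step lies inside that span. In eight of ten or more of these steps the class's median, added to the barrier at M06-2X/def2-TZVP, gave the barrier at ωB97M-V/def2-TZVP to within 0.4 kcal/mol: on a next step of the class computed alike allow for that much. Tried on this step: 25.7 kcal/mol expected, 25.5 kcal/mol found at ωB97M-V/def2-TZVP: off by 0.2 kcal/mol, inside the allowance.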